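The ring of atoms in which the bonds change is traced by the labels of the reaction as drawn: `CC[CH:9]=[N+:4]=[N-:3].FC(F)(F)[C:6]#[CH:1]>>CC[C@H:9]1[N:4]=[N:3][C:6](C(F)(F)F)=[CH:1]1`. At the saddle point the reacting atoms C9, N4, N3, C6 and C1 form a ring of five atoms. As drawn, from left to right, this step is a 1,3-dipolar cycloaddition of a diazo compound to an alkyne. The diazo compound `CC[CH:9]=[N+:4]=[N-:3]` brings three of these atoms as a chain. C9 is its carbon end, N4 its central nitrogen and N3 its terminal nitrogen; as drawn, N4 carries a formal positive charge and N3 a formal negative charge. C9 bears an ethyl group and one hydrogen, and a double bond joins it to N4. The alkyne `[CH:1]#[C:6]C(F)(F)F` brings the other two atoms, C6 and C1, joined by a triple bond. C6 bears the trifluoromethyl group, and C1 bears one hydrogen. The labels pair the atoms of the two molecules: C9 meets C1, and N3 meets C6. Two bonds form, C9-C1 and N3-C6, and each joins an end of the diazo chain to one carbon of the alkyne. C9-N4 drops to a single bond. The triple bond C1-C6 becomes a double bond. Between N4 and N3 a double bond is drawn on both sides of the arrow, and the formal charges on these two nitrogens are absent from the product. The product `CC[C@@H:9]1[CH:1]=[C:6](C(F)(F)F)[N:3]=[N:4]1` closes C9, N4, N3, C6 and C1 into one ring, which holds a double bond between the two nitrogens and another between C1 and C6. The groups stay on their atoms: the ethyl group and a hydrogen on C9, the hydrogen on C1, the trifluoromethyl group on C6. C9 now has four different neighbours, namely the ethyl group, the hydrogen, N4 and C1, and it is drawn with a defined configuration. C6, the carbon with the trifluoromethyl group, is bonded to N3 in the ring, and C9, the carbon with the ethyl group, is bonded to N4. C1 stands between the two ring carbons that bear these groups. Energies are electronic, at B3LYP-D3(BJ)/def2-SVP in the gas phase, counted from the complex of the two partners; how far a bond has come means the share made of its change in Wiberg bond order between the path's two ends. The barrier comes to 9.7 kcal/mol, the reaction energy to -57.1 kcal/mol. At the saddle point C9-C1 measures 2.26 Å (bond order 0.29) and N3-C6 measures 2.40 Å (bond order 0.20). 23%: so far, on the mean, the two forming bonds have come at the saddle point; over 233 steps of the class, computed alike, the median is 27%, and the middle eight tenths run from 23% to 30%: this step lies at the lower edge of that span, within a point of its end. Of these steps the half with a reaction energy of -44.0 kcal/mol or under has its saddle points at a median of 25%, the other half at 28%: in this class the bonds have come less far at the saddle points of the more downhill steps; this step is of the more downhill half. Three classes computed alike, in the order of their median reaction energies, each with that median and with the median of how far the bonds have come at its saddle points: this step's class, 233 steps: -44.0 kcal/mol, 27%; a 1,3-dipolar cycloaddition of a nitrone to an alkene, 415 steps: -20.9 kcal/mol, 39%; a 1,3-shift of a silyl group from nitrogen to oxygen, 46 steps: +9.2 kcal/mol, 51%. On a next step of this step's class allow for 4 points to either side of the class's median: eight of ten or more of its steps lie within that; less far the more downhill that next step is.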